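Which groups sit on the reacting atoms in `C[S@H+:3][Si-:4](c1ccncc1)c1ccncc1>>C[S:3][SiH:4](c1ccncc1)c1ccncc1`? S3 carries a methyl group and the hydrogen H3, and Si4 carries two pyridine rings. As drawn, from left to right, this step is a shift of a hydrogen from sulfur to silicon in the Lewis adduct of a silylene with a single thiol molecule, the second half of the insertion into the S-H bond, computed in the gas phase.

Now take the reactant, `C[SH+:3][Si-:4](c1ccncc1)c1ccncc1`, and count what you see. S3 is drawn with a positive formal charge and three bonds: to the methyl carbon, to H3 and to Si4. Si4 is drawn with a negative formal charge and also three bonds: to S3 and to one ring carbon of each pyridine ring. Each of those rings is six-membered, with its nitrogen opposite the carbon bonded to silicon. The two rings are alike as drawn. What about the charges? They are opposite, they stand on neighbouring atoms, and the molecule as a whole is neutral.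

How many bonds have to change as drawn? Two, and H3 is part of both. The S3-H3 bond breaks. The Si4-H3 bond forms. Only one molecule is drawn on each side of the arrow, and H3 is the one atom that changes its partner.

What is new in the product, `C[S:3][SiH:4](c1ccncc1)c1ccncc1`? Si4 now bears the former H3 and has four bonds: the former H3, S3 and the two ring carbons. S3 now has two bonds, to the methyl carbon and to Si4, and both atoms are drawn neutral.

The class here is one where one molecule passes through the saddle point; the barriers stand above the reactant at its lowest located minimum, and B3LYP-D3(BJ)/def2-SVP supplied energies, geometries and harmonic frequencies, for an ideal gas at 298.15 K and 1 atm. To reach a free energy of activation the electronic barrier is corrected for zero-point energy, for thermal enthalpy and, through minus the temperature times its change, for entropy. In electronic energy the barrier is 14.2 kcal/mol, in free energy 12.5 kcal/mol: this step's correction comes to -1.7 kcal/mol. -2.2 kcal/mol is the median correction over 141 of the class's steps, and -2.8 kcal/mol to -1.7 kcal/mol holds four in five of them; the step told here lies at the upper end of that range. To estimate a further step of this class, take 2.2 kcal/mol off its electronic barrier and expect to be within 0.6 kcal/mol, as for at least four in five counted steps. On this step the rule predicts 12.0 kcal/mol, the calculation finds 12.5 kcal/mol, 0.5 kcal/mol away, inside the margin.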